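`COc1cccc([C:6]#[N+:5][CH-:1]/[C:3](C)=[N:7]/C)c1`

Both reactions close the same ring from the same kind of open chain. In each reactant the chain runs from C6 through N5 and C1 to C3, which carries a methyl group, and on to N7, which carries another methyl group. N5 bears the formal positive charge and C1 the formal negative charge. The product is a five-membered ring with two nitrogens, an imidazole. One new bond closes that ring: C6-N7 forms. C6-N5, C1-C3 and C3-N7 stay in place and change only in bond order.

What differs is the group on C6. The two reactants are `C/[N:7]=[C:3](\C)[CH-:1][N+:5]#[C:6]c1cccc(OC)c1`, with a 3-methoxyphenyl group, and `C/N=C(\C)[CH-][N+]#CC(C)(C)C`, with a tert-butyl group. The change therefore sits directly on an atom that gains a bond. When I swap one group for the other, what happens to the barrier? How long is the new bond at each transition state? Where does each step end?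

For the energies, barriers are counted from the reactant at its lowest located minimum; unless something else is named they are given in electronic energy, in the gas phase, at ωB97M-V/def2-TZVP//B3LYP-D3(BJ)/def2-SVP. In the calculation, going from the tert-butyl member to the 3-methoxyphenyl member raises the barrier in electronic energy above the reactant at its lowest located minimum at ωB97M-V/def2-TZVP//B3LYP-D3(BJ)/def2-SVP in the gas phase by 1.3 kcal/mol, from 0.5 kcal/mol to 1.8 kcal/mol.

Now the transition states. The bond to look at is C6-N7, with the changed group on its carbon end. In the optimised structures, C6-N7 at the transition state of the tert-butyl member, 2.68 Å, and that bond at the transition state of the 3-methoxyphenyl member, 2.69 Å, are about the same. How far along is the step at this point? Here by bond order is meant the Wiberg bond order in the IAO basis, at B3LYP-D3(BJ)/def2-SVP, and the transition state is early in both members.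

Then the end of the path, with the ring closed. Comparing each product with its reactant, the reaction energy in electronic energy between the separate, relaxed molecules of the two sides at ωB97M-V/def2-TZVP//B3LYP-D3(BJ)/def2-SVP in the gas phase for the 3-methoxyphenyl member, -67.0 kcal/mol, is lower than that for the tert-butyl member, -63.8 kcal/mol.

Finally, the barriers with the method behind the optimised structures: the barrier in electronic energy above the reactant at its lowest located minimum at B3LYP-D3(BJ)/def2-SVP in the gas phase for the tert-butyl member, 1.1 kcal/mol, and that for the 3-methoxyphenyl member, 1.3 kcal/mol, are about the same.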